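`c1ccc([CH:4]=[N+:8]=[N-:1])cc1.FC(F)(F)[C:7]#[CH:6]>>FC(F)(F)[C:7]1=[CH:6][C@@H:4](c2ccccc2)[N:8]=[N:1]1`

`CN(C)C(=O)[CH:4]=[N+:8]=[N-:1].FC(F)(F)[C:7]#[CH:6]>>CN(C)C(=O)[C@@H:4]1[N:8]=[N:1][C:7](C(F)(F)F)=[CH:6]1`

The pair shown is made of two reactions of a single class: each time, from left to right as drawn, a 1,3-dipolar cycloaddition of a diazo compound to an alkyne.

Single change between the two: the group on C4, a phenyl ring in the phenyl member, a dimethylcarbamoyl group in the dimethylcarbamoyl member, attached through its carbonyl carbon. Left-hand side, both members: two separate molecules. One is the diazo compound, with the chain C4, N8, N1, where C4 carries one hydrogen and the varied group, N8 a formal plus charge and N1 a formal minus charge. The other is an alkyne, identical in both members, with a hydrogen on C6 and a trifluoromethyl group on C7. Right-hand side, both members: one uncharged molecule, a five-membered ring running C4, N8, N1, C7, C6 and back to C4. Two new bonds appear there, C4-C6 and N1-C7. C4-N8 drops to a single bond. C6-C7 drops from a triple to a double bond. No link between two atoms is gone entirely, so nothing breaks outright. Position of the varied group: on the left-hand side it sits on the diazo carbon, C4, and on the right-hand side on the ring carbon C4, between N8 and C6. On both sides, then, it stands directly on an atom whose bonds change.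

Reactants and products keep the structures optimised at B3LYP-D3(BJ)/def2-SVP, at whichever level their energy is computed; lower means further towards the negative; at 1.0 kcal/mol or less apart, two reaction energies are too close to call; a reaction energy is, for both members, the difference between the separate, relaxed molecules of the two sides, left-hand side subtracted from right-hand side; the reaction energies compared are electronic ones, for the gas phase.

The phenyl member's reaction energy at M06-2X/def2-TZVP amounts to -51.8 kcal/mol, the dimethylcarbamoyl member's to -49.8 kcal/mol; the two differ by 2.0 kcal/mol, with the phenyl member the lower.

For the reaction energy at ωB97M-V/def2-TZVP the calculation returns -57.3 kcal/mol for the phenyl member and -54.4 kcal/mol for the dimethylcarbamoyl member, so that the phenyl member lies 2.9 kcal/mol lower.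

The difference, the dimethylcarbamoyl member's reaction energy less the phenyl member's, is what a formal exchange would cost or give: the dimethylcarbamoyl member's reaction forwards together with the phenyl member's backwards.

On going from M06-2X/def2-TZVP to ωB97M-V/def2-TZVP the reaction energy of the phenyl member shifts by -5.5 kcal/mol, the one of the dimethylcarbamoyl member by -4.6 kcal/mol; with its sign, the difference is +2.0 kcal/mol before and +2.9 kcal/mol after the change, 0.9 kcal/mol apart.

From 491 reactions of this class 566 pairs were formed and counted: this change of level shifts a reaction energy by 5.2 kcal/mol and the difference within a pair by 0.4 kcal/mol, median sizes; in eight pairs out of ten the difference changes by at most 0.7 kcal/mol; of 446 pairs with a lower member at M06-2X/def2-TZVP, that member is still the lower at ωB97M-V/def2-TZVP in 436, the other one in none, and the call is too close in 10; the pairs counted for the class include this pair.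

In the case of one more pair from this class, take the difference as it stands at M06-2X/def2-TZVP and use that value at ωB97M-V/def2-TZVP: eight pairs out of ten stay within 0.7 kcal/mol; the lower member stays the lower in 436 of 446 pairs that can be ranked; a difference changes by 0.4 kcal/mol in the median, a reaction energy on its own shifts by 5.2 kcal/mol: at least twice as much; what is measured is the change of level, not the error of either level.

In this pair the difference changes by 0.9 kcal/mol, outside the rule's 0.7 kcal/mol; and the phenyl member keeps the lower reaction energy from M06-2X/def2-TZVP to ωB97M-V/def2-TZVP.

How often such an estimate holds was counted on some computed cases of the class; for further cases it may hold less often.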